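`[N-:7]=[N+:1]=[O:6].C[C:8](C)=[CH:4]C1OCCO1`

Notes to self, straight from the drawing: C8 carries two methyl groups, and C4, the other alkene carbon, carries one hydrogen and a dioxolane ring, attached through the ring carbon that lies between the two ring oxygens. As drawn: `[N-:7]=[N+:1]=[O:6].C[C:8](C)=[CH:4]C1OCCO1>>C[C:8]1(C)[N:7]=[N:1][O:6][C@@H:4]1C1OCCO1`. The step drawn here, read from left to right, is a 1,3-dipolar cycloaddition of nitrous oxide to an alkene. The alkene's double bond is C4-C8. The other molecule is a chain of three atoms: N7 at one end with the formal minus charge, N1 in the middle with the formal plus charge, and O6 at the other end. Two bonds form, O6-C4 and N7-C8: the oxygen end goes onto the carbon with the dioxolane ring, the nitrogen end onto the carbon with the two methyl groups. O6-N1 drops to a single bond, and C4-C8 drops to a single bond. New in the product is a ring of five atoms, uncharged. C8 now bears N7 beside its methyl groups, and C4 bears O6 beside its hydrogen and dioxolane ring, drawn as a stereocentre with a defined configuration. The geometries come from B3LYP-D3(BJ)/def2-SVP; the barriers, electronic energies in the gas phase, count from the separated molecules. -2.7 kcal/mol: by so much this step's barrier moves from M06-2X/def2-TZVP, 31.7 kcal/mol, to ωB97M-V/def2-TZVP, 29.0 kcal/mol. The median move among 284 steps of its class computed alike is -2.9 kcal/mol; eight of ten of those steps lie between -3.3 kcal/mol and -2.6 kcal/mol: this step lies inside that span. The ωB97M-V/def2-TZVP barrier of a next step computed alike is estimated from its M06-2X/def2-TZVP barrier by adding the class's median, and 0.4 kcal/mol is the allowance: of the steps counted, eight of ten or more bear that out. Left as it stands, this step's 31.7 kcal/mol at M06-2X/def2-TZVP lies 2.7 kcal/mol from its barrier at ωB97M-V/def2-TZVP; with the median added the sum reads 28.8 kcal/mol and misses by 0.2 kcal/mol: within the allowance. This step is one of the 284 steps counted.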